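Start with the step as drawn: `C[C:5](C)=[N+:2]=[N-:9].C[N:7]=[CH2:1]>>C[C:5]1(C)[N:2]=[N:9][N:7](C)[CH2:1]1`. Two methyl groups sit on C5, the carbon end of the diazo compound, and no hydrogen stands on that carbon. N2 lies next to C5 and bears the formal plus charge, while the terminal N9 bears the formal minus charge. In the imine a methyl group sits on N7, and C1 is a methylene end with two hydrogens.

Which bonds must change to reach the product? Two bonds form, C5-C1 and N9-N7. C5-N2 drops to a single bond, and C1-N7 drops to a single bond. The product carries no formal charge. Its ring has five atoms, running from C5 through N2, N9, N7 and C1 back to C5, with both methyl groups still on C5 and the third methyl group still on N7.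

The step drawn here, read from left to right, is a 1,3-dipolar cycloaddition of a diazo compound to an imine.

How high is the saddle point between these two molecules and that ring? A height needs a convention, and here the level is ωB97M-V/def2-TZVP//B3LYP-D3(BJ)/def2-SVP in the gas phase and the energies are given in electronic energy, unless something else is named; a barrier is counted from the separated molecules. The calculation assigns this step a barrier of 13.9 kcal/mol in electronic energy above the separated molecules at ωB97M-V/def2-TZVP//B3LYP-D3(BJ)/def2-SVP in the gas phase.

What becomes of that figure when the level changes and the geometries stay the same? Side by side, on the geometries optimised at B3LYP-D3(BJ)/def2-SVP, the saddle point's and those of the minima on both sides, the barrier in electronic energy above the separated molecules in the gas phase comes to 11.5 kcal/mol at B3LYP-D3(BJ)/def2-SVP, 16.9 kcal/mol at B3LYP/6-31G(d), 13.4 kcal/mol at B3LYP-D3(BJ)/def2-TZVP, 15.7 kcal/mol at ωB97X-D/def2-TZVP and 13.9 kcal/mol at ωB97M-V/def2-TZVP.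

How large is each shift against the level that produced those geometries? Keeping the functional, in electronic energy in the gas phase, the change from B3LYP-D3(BJ)/def2-SVP to B3LYP-D3(BJ)/def2-TZVP//B3LYP-D3(BJ)/def2-SVP raises the barrier, counted from the separated molecules, by 1.9 kcal/mol. Changing the functional as well, in electronic energy in the gas phase, the change from B3LYP-D3(BJ)/def2-SVP to ωB97X-D/def2-TZVP//B3LYP-D3(BJ)/def2-SVP raises the barrier, counted from the separated molecules, by 4.2 kcal/mol. For the remaining comparison, in electronic energy in the gas phase, the change from B3LYP-D3(BJ)/def2-SVP to B3LYP/6-31G(d)//B3LYP-D3(BJ)/def2-SVP raises the barrier, counted from the separated molecules, by 5.4 kcal/mol.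

Where does the step lead, then, once the ring has closed?

The step has a reaction energy of -26.2 kcal/mol in electronic energy between the minima at the two ends of the path at B3LYP-D3(BJ)/def2-SVP in the gas phase.

The path ends with a reaction energy of -32.3 kcal/mol in electronic energy between the minima at the two ends of the path at ωB97M-V/def2-TZVP//B3LYP-D3(BJ)/def2-SVP in the gas phase.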